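In `C/[CH:1]=[N:7]/[CH:9](C)[C:4](=O)O>>C[C-:1]=[N+:7]=[CH:9]C.O=[CH:4]O` the left side is a single molecule, `C/[CH:1]=[N:7]/[CH:9](C)[C:4](=O)O`, an imine whose nitrogen N7 joins two carbons. C1, doubly bonded to N7, carries a methyl group and the hydrogen H1. C9, singly bonded to N7, carries a methyl group, a hydrogen of its own and a carboxylic acid group, whose carbon is C4. C4 bears a carbonyl oxygen and a hydroxyl group, and as drawn it has no hydrogen. The chain of heavy atoms runs C1, N7, C9, C4, with H1 on one end and the acid group on the other. A class means here the same pattern of bonds that form, break or change their order, between the same elements; its members are steps of two public data sets, computed anew.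

The right side holds two molecules, `C[C-:1]=[N+:7]=[CH:9]C` and `O=[CH:4]O`. Two bonds break and one forms, and a fourth bond changes its order. C1-H1 breaks, and the same hydrogen ends up on C4, where C4-H1 forms. C9-C4 breaks in the same step, and this cut detaches the acid group from the skeleton of the imine. C9-N7 rises to a double bond. H1 thus passes from one carbon to another carbon, and no bond to oxygen stands among the changes: the carbonyl oxygen and the hydroxyl group remain on C4 as drawn.

What is new on the right is formic acid, with the former H1 on C4, and a cumulated chain in which N7 bears double bonds to both neighbouring carbons. N7 now carries a formal positive charge and C1 a formal negative charge, with the methyl group as its one remaining substituent. Both sides of the reaction are neutral overall.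

Electronic energies in the gas phase, barriers from the minimum at the reactant end of the path; both levels on geometries from B3LYP-D3(BJ)/def2-SVP. The barrier of this step: 79.0 kcal/mol at M06-2X/def2-TZVP; 79.9 kcal/mol at ωB97M-V/def2-TZVP; the move, +0.9 kcal/mol. That move has a median of +0.3 kcal/mol in its class (48 steps computed alike) and runs from -0.4 kcal/mol to +1.1 kcal/mol in eight of ten: this step lies inside that span. The class's median move, +0.3 kcal/mol, is small: what counts on a next step of this class computed alike is the allowance: the barrier at M06-2X/def2-TZVP with the median added came within 0.8 kcal/mol of the barrier at ωB97M-V/def2-TZVP in eight of ten or more of these steps. For this step the sum is 79.3 kcal/mol and the barrier at ωB97M-V/def2-TZVP 79.9 kcal/mol: 0.6 kcal/mol apart, within the allowance; taken as it is, the barrier at M06-2X/def2-TZVP misses that at ωB97M-V/def2-TZVP by 0.9 kcal/mol; this step is itself among the 48 steps counted.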